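One bond has to be made and none has to be broken in `C[C:3](=[CH2:2])[C:1](c1ccc([N+](=O)[O-])cc1)=[N+:8]=[N-:4]>>C[C:3]1=[C:1](c2ccc([N+](=O)[O-])cc2)[N:8]=[N:4][CH2:2]1`: C2-N4 forms. Three further drawn bonds change their order in the same step: C2-C3 and C1-N8 drop to single bonds and C3-C1 rises to a double bond. As drawn, from left to right, this step is a 1,5-electrocyclisation of a vinyldiazo compound to a 3H-pyrazole.

In the reactant, C1 carries the nitrophenyl group and the diazo unit, in which N8 stands next to C1 and N4 is the terminal atom. N8 bears a formal positive charge and N4 a formal negative charge. C3 is bonded to C1, carries the methyl group and is doubly bonded to the methylene carbon C2. The chain from C2 through C3 and C1 and N8 to N4 has the two atoms of the new bond at its ends. The product is drawn with a five-membered ring. In that ring, C1 and C3 are the doubly bonded carbons, C2 is a methylene carbon, and N8-N4 is drawn as a double bond, as it is on the reactant side of the arrow. The drawing of the product shows no formal charge on N8 or N4. The methyl group stays on C3 and the nitrophenyl group stays on C1.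

To follow the path in numbers, a convention comes in: barriers are counted from the minimum at the reactant end of the path; unless something else is named they are given in electronic energy, in the gas phase, at B3LYP-D3(BJ)/def2-SVP. For the bonds, bond orders are Wiberg bond orders in the IAO basis. Along the path the bonds change in one stage. Where does the transition state lie? The transition state lies at 45% of the stretch of the path in which the bonds change. The bond to look at there is C2-N4: at 45% of the stretch of the path in which the bonds change the electronic energy at B3LYP-D3(BJ)/def2-SVP in the gas phase is 23.0 kcal/mol above the minimum at the reactant end of the path, with C2-N4 at 2.20 Å (bond order 0.42). How high is the barrier? The calculation gives a barrier of 23.0 kcal/mol in electronic energy above the minimum at the reactant end of the path at B3LYP-D3(BJ)/def2-SVP in the gas phase, beside a barrier of 24.4 kcal/mol in electronic energy above the minimum at the reactant end of the path at ωB97M-V/def2-TZVP//B3LYP-D3(BJ)/def2-SVP in the gas phase. How far has the bond change come at the transition state? Judged by how far the bond change has come at the transition state, 39% (under 40% early, over 60% late), the transition state is early; the per cent of the stretch says where it lies on the way, which is another measure. At which point of the stretch does C2-N4 pass the midpoint of its change? C2-N4 is half changed at 53% of the stretch of the path in which the bonds change. Beyond the transition state the atoms to look at are again C2 and N4: at 97% of the stretch of the path in which the bonds change the electronic energy at B3LYP-D3(BJ)/def2-SVP in the gas phase is 5.0 kcal/mol below the minimum at the reactant end of the path, with C2-N4 at 1.59 Å (bond order 0.96). The point at 97% of that stretch is not the path's end: its energy stands 6.1 kcal/mol above the minimum at the product end of the path. The calculation puts the step at a reaction energy of -11.1 kcal/mol in electronic energy between the minima at the two ends of the path at B3LYP-D3(BJ)/def2-SVP in the gas phase.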